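Start at the reactant end of the path, before any bond has begun to change: the reaction as drawn is `CC(C)(C)[C:4](C(=[OH+])[C:7](C)=[CH2:1])=[CH2:6]>>CC(C)(C)[C:4]1=C(O)[C+:7](C)[CH2:1][CH2:6]1`. The step drawn here, read from left to right, is a Nazarov cyclisation.

Notes to self on what sits where in the reactant, `[CH2:1]=[C:7](C)C(=[OH+])[C:4](=[CH2:6])C(C)(C)C`. It is an open chain with a formal positive charge on its oxygen, and that oxygen carries one hydrogen and is double-bonded to a central carbon. The central carbon has no label of its own, and it holds two alkene arms, one on each side. One arm runs through C7 to the methylene end C1, with C1-C7 drawn as a double bond. The other arm runs through C4 to the methylene end C6, with C4-C6 drawn as a double bond. So the carbon chain reads C1, C7, central carbon, C4, C6: five carbons in a row, with a methylene group at each end.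

Now the substituents. C7 bears a methyl group and C4 bears a tert-butyl group. C1 and C6 each bear two hydrogens and nothing else. So C1 has the methyl-bearing carbon as its neighbour, and C6 has the carbon with the tert-butyl group. The two arms differ in that one substituent.

The product, `C[C+]1CCC(C(C)(C)C)=C1O`, is a five-membered carbon ring carrying a hydroxyl group, a methyl group and a tert-butyl group.

The changes between the two structures are quick to write down. C1-C6 forms: this new bond joins the two methylene ends and closes the chain into the ring. C1-C7 drops to a single bond. C4-C6 drops to a single bond. No bond breaks outright, and the oxygen keeps its hydrogen.

Reading the product atom by atom: the oxygen is now a neutral hydroxyl group on the central carbon, and the central carbon is double-bonded to C4. C4 still holds its tert-butyl group and is singly bonded to C6. The formal positive charge stands on C7, which still holds its methyl group and is singly bonded to C1 and to the central carbon. C1 and C6 are now two neighbouring ring methylene groups.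

A bond's progress is the share made of its change in Wiberg bond order from end to end of the path; the energies, electronic, in the gas phase, at B3LYP-D3(BJ)/def2-SVP, count from the minimum at the reactant end of the path. This step's barrier is 10.4 kcal/mol and its reaction energy -22.9 kcal/mol. The saddle point in numbers: C1-C6 2.24 Å (bond order 0.37). There the forming bond has come 33% of its way; in its class, 48 steps computed alike, the median is 43% and eight of ten lie between 32% and 51%: this step lies at the lower edge of that span, within a point of its end. These steps split at their median reaction energy, -4.2 kcal/mol: the half with the lower reaction energies has its saddle points at a median of 36%, the other half at 48%: in this class the bonds have come less far at the saddle points of the steps with the lower reaction energies; this step is of the half with the lower reaction energies. Three classes, computed alike and ordered by their median reaction energies, each with that median and, behind it, the median of how far the bonds have come at its saddle points: a gas-phase insertion of a singlet carbene into the O-H bond of a single alcohol molecule, 31 steps: -60.7 kcal/mol, 59%; a hetero-Diels-Alder reaction of a diene with a heterodienophile, 616 steps: -15.4 kcal/mol, 43%; this step's class, 48 steps: -4.2 kcal/mol, 43%. In this step's class the bonds have come within 11 points of the class's median in eight of ten or more of the steps: so much to allow for on a next step of the class; less far the lower that next step's reaction energy.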